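Student: In the ring opening of `N[C:3]1([OH:1])OC[C:2]1=O` to `NC(=O)OCC=O`, which bond goes when, and how high is the climb?

Tutor: Let us start with what the drawing shows. The reactant is a ring of four atoms: C3, a ring oxygen, a methylene carbon and C2. C2 is the ketone carbon of the ring. C3 carries an amino group and a hydroxyl group, and that hydroxyl group is O1 with H1 on it. With labels the step is `N[C:3]1([OH:1])OC[C:2]1=O>>N[C:3](OC[CH:2]=O)=[O:1]`. Three bonds are redrawn. C3-C2 breaks, which opens the ring. O1-H1 breaks. C2-H1 forms, which turns the ketone carbon into an aldehyde carbon. O1 ends as a carbonyl oxygen on C3. The reacting atoms O1, C3, C2 and H1 make a small cycle of four atoms at the transition state.

What would one expect from these structures alone? A forecaster who saw no number reasoned as follows. It reasoned that a hydrogen shift through a cycle of four atoms onto a carbonyl carbon should be costly. It thought that the opening of the small ring and the push from the amino group and the ring oxygen would bring the price down only in part. The forecaster judged that neither a bare acyl fragment nor a hydrogen placed on carbon with the ring still closed could be a tolerable intermediate, so it expected a single transition state and a path in one stage. Within that motion the heavy-atom bond was expected to stretch first, and the hydrogen was expected to move only once C2 had gained some carbanion character. The forecaster pictured the ring bond largely broken with the hydrogen still in flight, and it guessed a central transition state.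

Now we walk the path. Two conventions come before the numbers: the level is B3LYP-D3(BJ)/def2-SVP in the gas phase and the energies are given in electronic energy, unless something else is named; a barrier is counted from the minimum at the reactant end of the path. Also, the bond orders are of Wiberg's kind, in the IAO basis.

Look at the ring bond and at the hydroxyl hydrogen at a point on the way up: at 25% of the stretch of the path in which the bonds change the electronic energy at B3LYP-D3(BJ)/def2-SVP in the gas phase is 20.9 kcal/mol above the minimum at the reactant end of the path, with C2-H1 at 2.43 Å (bond order 0.01), O1-H1 at 0.96 Å (0.85), C3-C2 at 2.00 Å (0.58).

Where is the top of the path? The calculation gives the transition state lies at 79% of the stretch of the path in which the bonds change. The height of that top comes out as a barrier of 37.7 kcal/mol in electronic energy above the minimum at the reactant end of the path at B3LYP-D3(BJ)/def2-SVP in the gas phase. On the same geometries the calculation gives a barrier of 43.8 kcal/mol in electronic energy above the minimum at the reactant end of the path at ωB97M-V/def2-TZVP//B3LYP-D3(BJ)/def2-SVP in the gas phase. On the height, the blind forecast of 40.0 kcal/mol for the barrier in electronic energy above the minimum at the reactant end of the path at B3LYP-D3(BJ)/def2-SVP in the gas phase came out 2.3 kcal/mol too high.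

Next, look for where H1 sits once the top has been passed. Near the product end, at 99% of the stretch of the path in which the bonds change the electronic energy at B3LYP-D3(BJ)/def2-SVP in the gas phase is -10.2 kcal/mol above the minimum at the reactant end of the path, with C2-H1 at 1.18 Å (bond order 0.82), O1-H1 at 1.65 Å (0.07), C3-C2 at 2.61 Å (0.00).

How do the two bonds to H1 relate to each other? By the calculation, along the path O1-H1 and C2-H1 change together. For the ring bond against the new bond to carbon, the blind forecast that C3-C2 would change before C2-H1 along the path holds: along the path C2-H1 lags behind C3-C2.

How many stages does the path have? Here the forecast that the path would run in one stage holds: the path has a single stage.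

That leaves the character of the transition state, where the forecast that the transition state would be central does not hold: judged by how far the bond changes have come, the transition state is early.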